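Question: what happens at the reacting atoms when acetaldehyde hydrazone meets dimethylcyanamide, and how high is the barrier of that step? In `C/[CH:6]=[N:9]\N.C[N:3](C)[C:4]#N>>C[C@@H:6]([N:9](N)[C:4]#N)[N:3](C)C`, a methyl group and one hydrogen sit on C6, an amino group sits on N9, two methyl groups sit on N3, and C4 bears a nitrile nitrogen through a triple bond. Sorted by what happens to the bonds, this step stands with steps that start from two molecules, from a public data set, recomputed at one level, in which likewise two carbon-nitrogen bonds form, a carbon-nitrogen bond breaks and a carbon-nitrogen double bond becomes a single bond. The class takes in which changing bonds share an atom and leaves out all else in a structure; in size the members go up to 10 non-hydrogen atoms. The hydrazone `C/[CH:6]=[N:9]\N` holds C6 and N9 as the two ends of its carbon-nitrogen double bond. The cyanamide `C[N:3](C)[C:4]#N` joins N3, the nitrogen of the dimethylamino group, to C4, the carbon of the cyano group. Each molecule brings two of the four reacting atoms. N3-C4 breaks. N3-C6 forms and C4-N9 forms in the same step, and C6-N9 drops to a single bond. Each new bond joins an atom of the hydrazone to an atom of the cyanamide. At the saddle point the reacting atoms N3, C4, N9 and C6 form a ring of four atoms. In the product `C[C@@H:6]([N:9](N)[C:4]#N)[N:3](C)C`, C6 now bears the dimethylamino group as well as its methyl group and hydrogen, and it is a stereocentre as drawn; N9 now bears the cyano group as well as its amino group. One level throughout, B3LYP-D3(BJ)/def2-SVP, geometries and harmonic frequencies included; 298.15 K, ideal gases at 1 atm each; in this class two molecules meet at the saddle point; each barrier is taken from the separated molecules. The Gibbs free energy of activation is the electronic barrier plus the changes in zero-point energy and thermal enthalpy, plus the entropy term, which is minus the temperature times the change in entropy. This step's barrier is 47.2 kcal/mol in electronic energy and 61.4 kcal/mol in free energy: a correction of +14.2 kcal/mol. +13.9 kcal/mol is the entropy term by itself: where two molecules moved and turned freely, one unit does so at the saddle point, and the rest has become vibration. Counted over 102 of the class's steps, the correction has a median of +13.9 kcal/mol; the middle four fifths reach from +12.0 kcal/mol to +15.1 kcal/mol; the step told here lies inside that range. On a further step of the class add 13.9 kcal/mol to the electronic barrier and keep a margin of 1.9 kcal/mol: that held in at least four of five counted steps. Checked on this step itself: 61.1 kcal/mol from the rule, 61.4 kcal/mol from the calculation, a distance of 0.3 kcal/mol, inside the margin.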